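Given the two reactions `COc1ccccc1[CH2:6][CH2:1][S@@:5](C)=[O:2]>>COc1ccccc1[CH:6]=[CH2:1].C[S:5][OH:2]` and `C[Si](C)(C)O[CH2:6][CH2:1][S@@:5](C)=[O:2]>>C[S:5][OH:2].C[Si](C)(C)O[CH:6]=[CH2:1]`, what does exchanging the group on C6 do to the barrier and to the transition state?

Both reactions keep the same core: a sulfur S5 that bears a methyl group and the oxygen O2, joined through the methylene carbon C1 to C6, which carries H6. In both, O2 takes H6 from C6. H6-O2 forms, H6-C6 breaks, C1-S5 breaks, S5-O2 drops to a single bond, and C6-C1 rises to a double bond. Each reaction gives an alkene and the same small molecule, in which S5 keeps its methyl group and O2, and O2 now holds the former H6.

The one thing exchanged is the group on C6, and C6 is itself a reacting atom, the one that gives up H6. One member carries the 2-methoxyphenyl group there, attached through a ring carbon. The other carries the trimethylsiloxy group, attached through its oxygen. How high is the barrier in each member? Where is H6 at the transition state? What happens to C1-S5, one atom away from the group? What charge sits on C6, and where does the step end?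

To put energies on this, what follows is electronic energy at ωB97M-V/def2-TZVP on geometries from B3LYP-D3(BJ)/def2-SVP in the gas phase wherever nothing else is named, with each barrier counted from the reactant at its lowest located minimum. For the barrier itself, going from the 2-methoxyphenyl member to the trimethylsiloxy member raises the barrier in electronic energy above the reactant at its lowest located minimum at ωB97M-V/def2-TZVP//B3LYP-D3(BJ)/def2-SVP in the gas phase by 3.5 kcal/mol, from 36.6 kcal/mol to 40.1 kcal/mol.

Now the two transition states, where bond orders are Wiberg bond orders in the IAO basis and charges are IAO charges, at B3LYP-D3(BJ)/def2-SVP. The bonds at C6 come up for inspection with the transfer of H6. The optimised structures show H6-O2 at 1.28 Å and H6-C6 at 1.34 Å and C1-S5 at 2.34 Å at the transition state of the 2-methoxyphenyl member, and H6-O2 at 1.30 Å and H6-C6 at 1.32 Å and C1-S5 at 2.46 Å at the transition state of the trimethylsiloxy member. Within each member, H6-C6 and H6-O2 are about equally far along at the transition state of the 2-methoxyphenyl member, and H6-C6 and H6-O2 are about equally far along at the transition state of the trimethylsiloxy member. Across the pair, the two members are about the same in the H6-O2 distance, the H6-C6 distance, the charge on C1 and the charge on O2, all at the transition state.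

C1-S5 is the next bond to ask about. Here the members differ: C1-S5 at the transition state of the 2-methoxyphenyl member, 2.34 Å, is shorter than that bond at the transition state of the trimethylsiloxy member, 2.46 Å.

Then the charges. On C6, the atom that carries the group, the charge on C6 at the transition state of the trimethylsiloxy member, -0.06 e, is more positive than that at the transition state of the 2-methoxyphenyl member, -0.29 e. For the hydrogen in transit, the charge on H6 at the transition state of the trimethylsiloxy member, 0.21 e, is more negative than that at the transition state of the 2-methoxyphenyl member, 0.24 e, and at the sulfur, the charge on S5 at the transition state of the trimethylsiloxy member, 0.62 e, is more negative than that at the transition state of the 2-methoxyphenyl member, 0.67 e.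

As for the place of the saddle point on the path, the transition state is central in both members. At the end of the step, the reaction energy in electronic energy between the separate, relaxed molecules of the two sides at ωB97M-V/def2-TZVP//B3LYP-D3(BJ)/def2-SVP in the gas phase for the trimethylsiloxy member, 16.9 kcal/mol, is lower than that for the 2-methoxyphenyl member, 20.0 kcal/mol. Beside the barriers named above, the barrier in electronic energy above the reactant at its lowest located minimum at B3LYP-D3(BJ)/def2-SVP in the gas phase for the 2-methoxyphenyl member, 25.2 kcal/mol, is lower than that for the trimethylsiloxy member, 27.3 kcal/mol.

Which C1-S5 distance goes with which barrier in this pair?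

In this pair the lower barrier in electronic energy above the reactant at its lowest located minimum at ωB97M-V/def2-TZVP//B3LYP-D3(BJ)/def2-SVP in the gas phase goes with the shorter C1-S5 distance at the transition state.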